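The forecaster thought, on first seeing the two structures, of a hydrogen sliding across one edge of a five-membered ring. Put yourself in that seat and look at what is drawn. The reactant is `O=[c:9]1oc[cH:6][nH:3]1`, the product `O=[C:9]1OC=[C-:6][NH2+:3]1`. What has to happen? H6 sits on the ring carbon C6, and the neighbouring ring atom N3 already carries one hydrogen of its own. C6-H6 breaks and N3-H6 forms. In the product as drawn, C6 bears a formal negative charge and N3 a formal positive one. How many atoms take part at the saddle point? Three: C6, N3 and H6 form a ring of three atoms.

Now follow the reasoning from there. The forecaster pictured a bridging hydrogen that would be held weakly by both heavy atoms at once. It reasoned that the angle between the two partial bonds would be kept small by the ring edge, and it expected a price for that. The forecaster argued that the bond to be given up on a trigonal ring carbon would be a strong one. The forecaster held that the negative charge left on C6 would lie in the ring plane and could find no neighbour to spread over. In the forecaster's view N3 would also give up the conjugation of its lone pair with the carbonyl group once it took a second hydrogen. The forecaster concluded that the product should lie high above the reactant, and it inferred that the transition state should look like the product. You would then expect the hydrogen roughly midway between its two partners but leaning toward nitrogen. You would also expect a costly step of the kind that makes an ylide from a neutral ring.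

What does the calculation give for the geometry? Start from the two ends, so that you have something to hold the saddle point against. The bond to be given up begins as C6-H6 at 1.09 Å at the reactant end of the path. The new bond finishes as N3-H6 at 1.03 Å at the product end of the path. Between these two ends the saddle point has N3-H6 at 1.18 Å and C6-H6 at 1.37 Å at the transition state.

How far have the two bonds come at that point? You need a convention here: by bond order is meant the Wiberg bond order in the IAO basis, by charge the IAO charge, at B3LYP-D3(BJ)/def2-SVP. By this count, C6-H6 stands at 61% of its change in bond order at the transition state, and N3-H6 stands at 56% of its change in bond order. As for the pair, at the transition state, C6-H6 and N3-H6 are about equally far along. The calculation also gives a synchronicity of 0.96 at the transition state, and the path runs in one stage.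

Where does the charge sit while the hydrogen crosses? At the start the calculation puts -0.11 e on C6 at the reactant end of the path and 0.17 e on H6. At the saddle point it puts -0.34 e on C6 at the transition state and 0.32 e on H6.

Now you can ask how high the climb is, and for that a second convention is needed: barriers are counted from the minimum at the reactant end of the path; unless something else is named they are given in electronic energy, in the gas phase, at ωB97M-V/def2-TZVP//B3LYP-D3(BJ)/def2-SVP. The calculation gives a 92.4 kcal/mol barrier in electronic energy above the minimum at the reactant end of the path at ωB97M-V/def2-TZVP//B3LYP-D3(BJ)/def2-SVP in the gas phase. The far end of the path comes with a reaction energy of 69.8 kcal/mol in electronic energy between the minima at the two ends of the path at ωB97M-V/def2-TZVP//B3LYP-D3(BJ)/def2-SVP in the gas phase. Does the choice of functional matter on this geometry? You can read it off directly: on this one geometry the barrier in electronic energy above the minimum at the reactant end of the path in the gas phase comes to 94.7 kcal/mol at B3LYP-D3(BJ)/def2-SVP, 93.4 kcal/mol at M06-2X/def2-TZVP and 92.4 kcal/mol at ωB97M-V/def2-TZVP.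

That leaves the guesses, which we take one at a time. On the new bond to nitrogen, the blind forecast of 1.28 Å for N3-H6 at the transition state came out 0.10 Å too long, which counts as a hit. On the bond that carbon gives up, the forecast of 1.38 Å for C6-H6 came out 0.01 Å too long, which counts as a hit. On where the saddle point lies along the path, the blind forecast that the transition state would be late does not hold: the saddle point is central. On the height of the climb, the blind forecast of 63.0 kcal/mol for the barrier in electronic energy above the minimum at the reactant end of the path at ωB97M-V/def2-TZVP//B3LYP-D3(BJ)/def2-SVP in the gas phase came out 29.4 kcal/mol too low.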